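Which bonds have to be made and broken in `C[C:4]1=[N+:8]([O-:5])CCC1.FC(F)(F)[C:3]#[N:6]>>C[C@@:4]12CCC[N:8]1[O:5][C:3](C(F)(F)F)=[N:6]2`, and what does the step come to on the product side?

Two bonds have to be made, C4-N6 and O5-C3, while C4-N8 drops to a single bond and N6-C3 drops from a triple to a double bond. The step drawn here, read from left to right, is a 1,3-dipolar cycloaddition of a nitrone to a cyano group.

Take the left side molecule by molecule. The nitrone is a ring of five atoms that contains C4 and N8. A methyl group stands on C4, and O5 is the oxygen on N8. N8 carries a formal positive charge and O5 a formal negative charge. The second molecule is a small one built around its cyano group, with C3 as the carbon and N6 as the nitrogen, and a trifluoromethyl group stands on C3.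

The right side holds a single molecule, `C[C@@:4]12CCC[N:8]1[O:5][C:3](C(F)(F)F)=[N:6]2`, made of two five-membered rings that share the bond between C4 and N8. One is the ring of the nitrone. The other is new and runs through C4, N6, C3, O5 and N8. The formal charges of N8 and O5 are gone on this side. C4 bears four different groups here and is drawn as a stereocentre with one definite configuration.

In this class two molecules become one; each reaction energy is the difference between the separate, relaxed molecules of the two sides: what the product side has, less what the reactant side has; the level is B3LYP-D3(BJ)/def2-SVP in the gas phase, for geometries and harmonic frequencies too; free energies are for ideal gases at 298.15 K, each species at 1 atm; the entropy term of a correction is minus that temperature times the change of entropy, so a loss of entropy gives it a plus sign. This step's reaction energy: -31.4 kcal/mol in electronic energy, -15.2 kcal/mol in free energy; the correction is +16.2 kcal/mol. Two molecules end as one, so free motion has turned into vibration: the entropy term alone comes to +13.9 kcal/mol; beside the entropy term stands +2.3 kcal/mol of zero-point energy and thermal enthalpy. Across all classes, over 30,148 computed steps in which two molecules become one (none larger than 28 non-hydrogen atoms), the correction has a median of +18.1 kcal/mol, and four in five lie between +16.0 kcal/mol and +19.8 kcal/mol; so the rule by the count of molecules reads, for a step of no known class: its electronic reaction energy plus 18.1 kcal/mol, with 2.1 kcal/mol as the margin. That margin comes from the classes counted, most of them cycloadditions, and does not hold for every class: many steps that join two molecules add only about 15 kcal/mol. Counting this class alone, 69 steps give a median correction of +16.5 kcal/mol, four in five between +15.8 kcal/mol and +17.2 kcal/mol; this step's own correction lies inside that range. For a further step of the class: add 16.5 kcal/mol to its electronic reaction energy to obtain the one in free energy; margin 0.7 kcal/mol, and at least four in five of the counted corrections lie that near the median; a margin here is on the correction alone, not on the reaction energy's own accuracy. On this step, by the count of molecules alone, -31.4 kcal/mol plus 18.1 kcal/mol gives -13.3 kcal/mol, which lies 1.9 kcal/mol from the computed -15.2 kcal/mol: inside the count's margin of 2.1 kcal/mol. With the class's median instead, -31.4 kcal/mol plus 16.5 kcal/mol makes -14.9 kcal/mol, 0.3 kcal/mol away from the computed -15.2 kcal/mol, inside the class's margin of 0.7 kcal/mol; on this step the class's rule is the closer of the two.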